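`[CoH:1]<-1(<-[P:6](c2ccccc2)(c2ccccc2)c2ccccc2)(<-[C-]#[O+])(<-[CH:3](=[CH2:4]1)c1c2c(ncn1)n(cn2)Cc1ccccc1)<-[C-:5]#[O+]`

The organic partner is a purine with a benzyl group on a nitrogen of its imidazole ring and a vinyl group on its pyrimidine ring, and that vinyl group is held side-on by Co1 through C3 and C4. The step reads `[CoH:1]<-1(<-[P:6](c2ccccc2)(c2ccccc2)c2ccccc2)(<-[C-]#[O+])(<-[CH:3](=[CH2:4]1)c1c2c(ncn1)n(cn2)Cc1ccccc1)<-[C-:5]#[O+]>>[Co:1]([CH2:4][CH2:3]c1ncnc2c1ncn2Cc1ccccc1)(<-[C-]#[O+])(<-[C-:5]#[O+])<-[P:6](c1ccccc1)(c1ccccc1)c1ccccc1`. Arrows in the drawing mark ligand atoms that lend electrons to the metal, and neighbouring carbons with arrows are held side-on as one unit. What happens here is a hydride shift from cobalt to the inner carbon of a bound alkene. In the starting complex Co1 holds triphenylphosphine and two carbon monoxide ligands. Beside these ligands and the vinyl group, Co1 holds the hydride H1. C3-H1 forms while Co1-H1 and Co1-C3 turn into an agostic contact. C4 stays on Co1 as the end of an alkyl chain, whose inner carbon C3 carries the purine. The source of both energies and geometries is a neural network potential, OrbMol v2; OrbMol v2 approximates ωB97M-V/def2-TZVPD, and a small network taught at this level on like steps corrected geometries and energies alike. Several matters remain open in the drawing. Which spin state was taken? The complex was computed as a singlet at all three points. How is the alkene placed at the start? At the start the alkene is already lined up with the bond from Co1 to H1. How are the ligands placed around Co1? On Co1, P6 starts opposite H1, and at the end it still stands opposite H1. What holds C3 and H1 at the finish? At the end H1 and C3 are held by Co1 in an agostic contact, which the drawing leaves out. Were other arrangements around the metal tried? Forms with the ligands rearranged were not computed. Was another site of the purine tried? No other reactive group of the molecule was tried. How far does the calculation reach? Only this one step of the cycle was calculated. The shape comes next, beginning with the moving hydrogen. Co1-H1 passes from 1.48 Å through 1.50 Å at the top to 1.60 Å. C3-H1 moves from 1.58 Å at the top to 1.26 Å at the finish. At the top Co1-C3 is 2.12 Å; it is 2.16 Å at the outset and 2.14 Å at the finish. The two alkene carbons follow. At the top C3-C4 reads 1.41 Å; it is 1.37 Å at the outset and 1.47 Å at the finish. Co1-C4 moves from 2.06 Å at the top to 1.97 Å at the finish. The label C5 marks the carbon of one carbon monoxide ligand, and P6 marks the phosphorus of the triphenylphosphine. Co1-C5 moves from 1.76 Å through 1.79 Å at the top to 1.81 Å. Co1-P6 goes from 2.19 Å at the outset to 2.16 Å at the top and to 2.14 Å at the finish. The energies complete the answer. Gas-phase electronic energy is meant, counted from the first minimum. The forward step crosses a 5.0 kcal/mol barrier. The barrier belongs to one initial conformer. The end lies 3.8 kcal/mol above the start, which leaves an activation barrier of 1.2 kcal/mol for the way back. In one direction, forward or back, the barrier is near the method's error. The electronic energies hold no zero-point energy, and a hydrogen moves in this step. The calculation did not choose which carbon ends on cobalt; the drawing set it.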